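Someone working from the structures alone could see which atoms are joined, which bonds change, the level of theory and the medium; no number from the calculation was in view. The step as drawn is `O=C[C:1]([CH:4]=[C:7]=[O:2])=[O:6].[CH2:10]=[O:9]>>O=C[C:1]1=[CH:4][C:7](=[O:2])[O:9][CH2:10][O:6]1`. The step drawn here, read from left to right, is a [4+2] cycloaddition of an alpha-oxoketene with a carbonyl compound to a 1,3-dioxin-4-one. Partner A is `[O:2]=[C:7]=[CH:4][C:1](=[O:6])C=O`, which bears C1, O2, C4, O6 and C7, and partner B is `[CH2:10]=[O:9]`, which bears O9 and C10.

In partner A a chain of four atoms runs from the ketone oxygen O6 through C1 and C4 to the ketene carbon C7, and C7 also carries O2. The aldehyde group on C1 takes no part in the bond changes as drawn. In partner B, C10 is double-bonded to O9. Two new bonds close the ring: O6-C10 forms and C7-O9 forms. The product holds a six-membered ring with two ring oxygens. As drawn, O6-C1 drops to a single bond, C1-C4 rises to a double bond, C4-C7 drops to a single bond and C10-O9 drops to a single bond. In the product, C7 is bonded to C4, O2 and O9, and C10 stands between O6 and O9 as a methylene carbon.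

The forecaster reasoned that C7 would be the most electrophilic site of partner A. It reasoned that three neighbours should sharpen that electrophilicity: the ketene oxygen, the ketone and the aldehyde group on C1. The lone pair of O9 should attack C7 and should pull C7-O9 in tight at the saddle point. The forecaster judged O6 a weak nucleophile toward C10, and it reasoned that O6-C10 should stay open until charge reached O6. The forecaster concluded that the transition state would be central because C7-O9 should be formed to a good extent and the four-atom chain should change only a little. The forecaster judged both partners to be willing reactants. It reasoned that the aldehyde group should lower the barrier a little further, and it inferred a figure for the barrier from the complex of the two partners.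

The height of the barrier is the next question. The level is ωB97M-V/def2-TZVP//B3LYP-D3(BJ)/def2-SVP in the gas phase and the energies are given in electronic energy, unless something else is named; a barrier is counted from the complex of the two partners. On the geometries optimised at B3LYP-D3(BJ)/def2-SVP, the saddle point's and those of the minima on both sides, the barrier in electronic energy above the complex of the two partners in the gas phase comes to 3.6 kcal/mol at B3LYP-D3(BJ)/def2-SVP, 7.3 kcal/mol at M06-2X/6-31G(d), 4.4 kcal/mol at PBE0-D3(BJ)/def2-TZVP, 7.7 kcal/mol at ωB97X-D/def2-TZVP and 7.2 kcal/mol at ωB97M-V/def2-TZVP. The blind forecast of 13.0 kcal/mol for the barrier in electronic energy above the complex of the two partners at ωB97M-V/def2-TZVP//B3LYP-D3(BJ)/def2-SVP in the gas phase was 5.8 kcal/mol too high. The same path closes with a reaction energy in electronic energy between the minima at the two ends of the path at ωB97M-V/def2-TZVP//B3LYP-D3(BJ)/def2-SVP in the gas phase that comes to -28.6 kcal/mol.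

What do the frontier orbitals of the separate partners offer? Partner A has the HOMO of partner A at -7.3 eV at B3LYP-D3(BJ)/def2-SVP and the LUMO of partner A at -2.9 eV at B3LYP-D3(BJ)/def2-SVP. Partner B has the HOMO of partner B at -7.4 eV at B3LYP-D3(BJ)/def2-SVP and the LUMO of partner B at -1.3 eV at B3LYP-D3(BJ)/def2-SVP. The gap from the HOMO of partner B to the LUMO of partner A at B3LYP-D3(BJ)/def2-SVP, 4.5 eV, is smaller than the gap from the HOMO of partner A to the LUMO of partner B at B3LYP-D3(BJ)/def2-SVP, 6.0 eV. What does it cost to bring the partners into the saddle geometry? Here the electronic distortion energy of partner A at B3LYP-D3(BJ)/def2-SVP in the gas phase, 11.9 kcal/mol, is larger than that of partner B, 1.3 kcal/mol. Against this stands an electronic interaction energy of -14.5 kcal/mol between the two distorted partners at the transition state at B3LYP-D3(BJ)/def2-SVP in the gas phase.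

The geometry comes next. The path runs in one stage. The optimised saddle point has an O6-C10 distance of 2.19 Å at the transition state. The forecast of 2.30 Å for O6-C10 was 0.11 Å too long, which counts as a hit. The counterpart on the ketene carbon comes out with a C7-O9 distance of 2.10 Å. The forecast of 1.90 Å for C7-O9 was 0.20 Å too short. The finished ring has an O6-C10 distance of 1.42 Å at the product end of the path and a C7-O9 distance of 1.38 Å.

How far have the bonds come at the saddle point? The charges are IAO charges and the bond orders are of Wiberg's kind, in the IAO basis, at B3LYP-D3(BJ)/def2-SVP. Between the partners, partner A has taken up 0.03 e of charge at the transition state, and partner B has given up 0.03 e of charge at the transition state. The new bonds stand at O6-C10 with a bond order of 0.18 at the transition state and C7-O9 with a bond order of 0.20. The bonds of the chain show C1-C4 with a bond order of 1.22, O6-C1 with a bond order of 1.62 and C4-C7 with a bond order of 1.44. The carbonyl bond of partner B and the bond from the ketene carbon to its oxygen have C10-O9 with a bond order of 1.75 and O2-C7 with a bond order of 2.08. O6-C10 has made 16% of its change in bond order, and C7-O9 has made 20% of its change in bond order. The two forming bonds have made 18% of their change in bond order on average. The blind forecast that the transition state would be central does not hold: the transition state is early.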